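`C/[N+:8]([O-:7])=[CH:4]/c1cccc(Cl)c1.FC(F)C[C:2]#[CH:6]`

Two bonds have to be made, C4-C2 and O7-C6, in `C/[N+:8]([O-:7])=[CH:4]/c1cccc(Cl)c1.FC(F)C[C:2]#[CH:6]>>C[N:8]1[O:7][CH:6]=[C:2](CC(F)F)[C@@H:4]1c1cccc(Cl)c1`. As drawn, from left to right, this step is a 1,3-dipolar cycloaddition of a nitrone to an alkyne. C4-N8 is drawn double in the nitrone and drops to a single bond in the ring, and C2-C6 is drawn triple in the alkyne and double in the ring. Check the atoms one at a time. In the nitrone, N8 carries the positive formal charge and a methyl group, O7 carries the negative formal charge, and C4 carries a hydrogen and a chlorinated benzene ring. In the alkyne, C6 is the terminal carbon with its hydrogen, and C2 carries the difluoroethyl group. The new bonds therefore join C4 to the substituted alkyne carbon and O7 to the terminal one. The drawn product holds a five-membered ring of N8, O7, C6, C2 and C4, and both formal charges are gone. O7 stays bonded to N8 on both sides of the arrow, and each substituent stays on its atom.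

The drawing names the atoms and stays silent on the path, so every claim on energy has to come from the calculation. Terms first. Bond orders are Wiberg bond orders in the IAO basis. What follows is electronic energy at B3LYP-D3(BJ)/def2-SVP in the gas phase, with each barrier counted from the complex of the two partners, wherever nothing else is named.

Where does the transition state lie? The transition state is reached at 42% of the stretch of the path in which the bonds change. What stands between C4 and C2, and between O7 and C6, at that point? The point at 42% of the stretch of the path in which the bonds change has an electronic energy at B3LYP-D3(BJ)/def2-SVP in the gas phase of 19.3 kcal/mol above the complex of the two partners, with 2.23 Å for C4-C2 (bond order 0.32), 2.01 Å for O7-C6 (0.38). How high is that climb? The calculation gives a 19.3 kcal/mol barrier above the complex of the two partners, in electronic energy at B3LYP-D3(BJ)/def2-SVP in the gas phase. Beside it stands a 21.7 kcal/mol barrier above the complex of the two partners, in electronic energy at ωB97M-V/def2-TZVP//B3LYP-D3(BJ)/def2-SVP in the gas phase.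

Which of C4-C2 and O7-C6 has come further there? O7-C6 and C4-C2 are about equally far along at the transition state. Do they change together, or one after the other? Along the path C4-C2 and O7-C6 change together. Where along the stretch does C4-C2 reach the midpoint of its change? C4-C2 reaches half of its change at 54% of the stretch of the path in which the bonds change. And O7-C6? O7-C6 reaches half of its change at 54% of that stretch. How far have the bond changes come at the transition state? Judged by how far the bond changes have come at the transition state, 34% on average (under 40% early, over 60% late), the transition state is early; the per cent of the stretch says where it lies on the way, which is another measure. The path has a single stage.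

And further on, how do C4-C2 and O7-C6 stand? The point at 74% of the stretch of the path in which the bonds change has an electronic energy at B3LYP-D3(BJ)/def2-SVP in the gas phase of 0.6 kcal/mol above the complex of the two partners, with 1.86 Å for C4-C2 (bond order 0.74), 1.68 Å for O7-C6 (0.80). The point at 74% of that stretch is not the path's end: its energy stands 37.3 kcal/mol above the minimum at the product end of the path. The step as a whole comes to a -36.7 kcal/mol reaction energy between the minima at the two ends of the path, in electronic energy at B3LYP-D3(BJ)/def2-SVP in the gas phase.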